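`C[C@@:6]1(O)C[CH:8]=[C:2](O)[C:9]1=O`

Let us start with the bonds, class. One bond has to be made, C6-C8, and one has to be given up, C6-C9. That is the whole list of bonds that appear or vanish in the drawing, and you can read it off the labelled structures yourself: `C[C@@:6]1(O)C[CH:8]=[C:2](O)[C:9]1=O>>C[C@@:6]1(O)C[C@@H:8]1[C:2](O)=[C:9]=O`.

Look at the reactant, `C[C@@:6]1(O)C[CH:8]=[C:2](O)[C:9]1=O`. It is a ring of five carbons. C6 is the carbon that bears both the methyl group and a hydroxyl group. On one side C6 is joined to the carbonyl carbon C9, on the other to a methylene carbon, and that methylene carbon is joined to C8. C8 is doubly bonded to C2, C2 bears the second hydroxyl group, and C2 is joined to C9, which closes the ring.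

Now look at the product, `C[C@@:6]1(O)C[C@@H:8]1[C:2](O)=[C:9]=O`. What has become of the ring? C6, the methylene carbon and C8 now make a ring of three carbons. C9 has left C6 and hangs on C2 alone, outside the ring, still carrying its oxygen. In the drawing C2-C8 drops to a single bond. In the drawing C9-C2 rises to a double bond. So C9 ends up with two double bonds, one to oxygen and one to C2.

Which atoms take part? C6, C8, C2 and C9, and at the transition state these reacting atoms form a ring of four atoms.

That leaves you with questions which the drawings cannot answer. Where on the path does the transition state lie? How far has each of the two bonds come there? How high is the barrier? We walk the path from the reactant end and take them as they come.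

Two conventions are needed. On bonding, the bond orders are of Wiberg's kind, in the IAO basis. On energies, what follows is electronic energy at B3LYP-D3(BJ)/def2-SVP in the gas phase wherever nothing else is named, with each barrier counted from the minimum at the reactant end of the path.

Go to the top of the path. What do you look at there? The two distances from C6, one to the carbon it is leaving and one to the carbon it is reaching for. In the calculation, at 46% of the stretch of the path in which the bonds change the electronic energy at B3LYP-D3(BJ)/def2-SVP in the gas phase is 83.3 kcal/mol above the minimum at the reactant end of the path, with C6-C8 at 2.14 Å (bond order 0.39), C6-C9 at 2.36 Å (0.22). This is the saddle point itself, for the transition state comes at 46% of the stretch of the path in which the bonds change. As a whole, judged by how far the bond changes have come, the transition state is central. And of the two bonds at C6? The computed bond orders say that C6-C9 is further along than C6-C8 at the transition state. Does the path show a pause anywhere? On that, along the path the bonds change in one stage.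

How high is it, then? The path's own top amounts to a barrier of 83.3 kcal/mol in electronic energy above the minimum at the reactant end of the path at B3LYP-D3(BJ)/def2-SVP in the gas phase. A second energy on the same geometry yields a barrier of 90.4 kcal/mol in electronic energy above the minimum at the reactant end of the path at ωB97M-V/def2-TZVP//B3LYP-D3(BJ)/def2-SVP in the gas phase.

Now move on to the product end of the stretch. Keep your eye on the same two distances from C6, and ask what is left of the old link to C9 and how much of a bond the three-membered ring already has. The calculation finds that at 98% of the stretch of the path in which the bonds change the electronic energy at B3LYP-D3(BJ)/def2-SVP in the gas phase is 62.6 kcal/mol above the minimum at the reactant end of the path, with C6-C8 at 1.61 Å (bond order 0.82), C6-C9 at 2.64 Å (0.03).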